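On seeing `Nc1cc[nH]n1` set beside `NC1=N[NH2+][C-]=C1`, the forecaster thought of a hydrogen shift between two neighbouring ring atoms. The labelled reaction is `Nc1c[cH:8][nH:2]n1>>NC1=N[NH2+:2][C-:8]=C1`. As drawn, H8 leaves the ring carbon C8 and arrives on the adjacent nitrogen N2, which already bears one hydrogen: C8-H8 breaks and N2-H8 forms. The product carries a formal positive charge on N2 and a formal negative charge on C8, and the three reacting atoms make a ring of three at the saddle point.

The forecaster reasoned that nothing in the reactant would help such a shift. In the forecaster's view the amino group on the distant carbon would do nothing for a carbanion at C8. The forecaster held that the lone pair of N2 would be tied up in the ring, so that N2 should be a poor acceptor for the migrating hydrogen. It pictured H8 bridging the two atoms at an acute angle, and both partial bonds were expected to be stretched and bent. The forecaster argued that the bridging hydrogen would be poorly bonded to either atom and that the electron pair left on carbon would be poorly delocalised. From this it expected a costly rearrangement. The forecaster assumed that the product would lie high above the reactant, and it concluded that the transition state should therefore look like the product. The carbon-hydrogen bond was expected to be largely broken there, and the nitrogen-hydrogen bond was expected to be fairly well formed.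

Geometry comes ahead of energy in the calculated account. The starting structure has C8-H8 at 1.09 Å at the reactant end of the path. At the saddle point the calculation gives lengths of 1.22 Å for N2-H8 and 1.39 Å for C8-H8 at the transition state, and the structure there carries a single imaginary frequency of 1506i cm-1. According to the calculation, the path has a single stage.

For the electronic description a convention is needed: the charges are IAO charges and the bond orders are of Wiberg's kind, in the IAO basis, at B3LYP-D3(BJ)/def2-SVP. The calculation gives N2-H8 with a bond order of 0.48 at the transition state and C8-H8 with a bond order of 0.38. Expressed as progress, on average the two forming and breaking bonds stand at 58% of their change in bond order. The charge on the carbon is given as C8 with a charge of -0.08 e at the reactant end of the path and then as C8 with a charge of -0.29 e at the transition state.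

The energies need their convention as well: what follows is electronic energy at ωB97M-V/def2-TZVP on geometries from B3LYP-D3(BJ)/def2-SVP in the gas phase wherever nothing else is named, with each barrier counted from the minimum at the reactant end of the path. The calculation gives an 82.6 kcal/mol barrier in electronic energy above the minimum at the reactant end of the path at ωB97M-V/def2-TZVP//B3LYP-D3(BJ)/def2-SVP in the gas phase. For the two ends of the path it gives a reaction energy of 61.5 kcal/mol in electronic energy between the minima at the two ends of the path at ωB97M-V/def2-TZVP//B3LYP-D3(BJ)/def2-SVP in the gas phase.

The guesses can now be taken one at a time. For the forming bond, the blind forecast of 1.28 Å for N2-H8 at the transition state came out 0.06 Å too long, which counts as a hit. For the breaking bond, the forecast of 1.38 Å for C8-H8 came out 0.01 Å too short, which counts as a hit. On the character of the saddle point, the blind forecast that the transition state would be late does not hold: this is a central transition state. On the height of the climb, the blind forecast of 68.0 kcal/mol for the barrier in electronic energy above the minimum at the reactant end of the path at ωB97M-V/def2-TZVP//B3LYP-D3(BJ)/def2-SVP in the gas phase came out 14.6 kcal/mol too low.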